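`COC(OC)[S@@:5](=[O:3])[S:4][CH3:8]`

A: Look at the structures first. S5 bears the dimethoxymethyl group, the oxygen O3 and the sulfur S4, and S4 bears the methyl carbon C8 with its hydrogen H8. The reaction as drawn is `COC(OC)[S@@:5](=[O:3])[S:4][CH3:8]>>COC(OC)[S:5][OH:3].[S:4]=[CH2:8]`.

B: Which bonds have to change?

A: H8-O3 forms, while H8-C8 and S4-S5 break. C8-S4 rises to a double bond, and S5-O3 drops to a single bond. At the transition state, the reacting atoms form a ring of five atoms.

B: What kind of step is that?

A: The step drawn here, read from left to right, is a syn elimination of a thiosulfinate over five centres, giving a thiocarbonyl compound and a sulfenic acid.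

B: And what would one look for in the barrier from the structures alone?

A: The forecaster reasoned that breaking the H8-C8 bond of an unactivated methyl group would be costly. It thought that the methyl group would offer no conjugation to the new carbon-sulfur double bond. It reasoned that the weak S4-S5 bond should help. It judged O3 to be a good acceptor for H8.

B: And the energy of the products?

A: The forecaster judged the thiocarbonyl double bond to be poorly stabilized. It thought the sulfenic acid no particularly stable oxidation state beside the reactant. It expected the step to be endothermic.

B: How high is the climb in the calculation?

A: First the convention: energies are given in electronic energy at ωB97M-V/def2-TZVP//B3LYP-D3(BJ)/def2-SVP in the gas phase and a barrier is counted from the reactant at its lowest located minimum, unless something else is named. The climb comes to a 28.3 kcal/mol barrier at ωB97M-V/def2-TZVP//B3LYP-D3(BJ)/def2-SVP in the gas phase, in electronic energy, above the reactant at its lowest located minimum. The blind forecast of 38.0 kcal/mol for the barrier in electronic energy above the reactant at its lowest located minimum at ωB97M-V/def2-TZVP//B3LYP-D3(BJ)/def2-SVP in the gas phase lies 9.7 kcal/mol over the calculated value.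

B: Is there a second starting point for the count?

A: The path itself offers one, with a 28.3 kcal/mol barrier at ωB97M-V/def2-TZVP//B3LYP-D3(BJ)/def2-SVP in the gas phase, in electronic energy, above the minimum at the reactant end of the path.

B: What happens when the structures stay and the method changes?

A: Keeping the structures of the saddle point and of the minima on both sides as B3LYP-D3(BJ)/def2-SVP gave them, the barrier in electronic energy above the reactant at its lowest located minimum in the gas phase is 17.1 kcal/mol at B3LYP-D3(BJ)/def2-SVP, 20.5 kcal/mol at M06-2X/6-311+G(d,p), 22.5 kcal/mol at M06-2X/6-31G(d), 17.4 kcal/mol at PBE0-D3(BJ)/def2-SVP and 28.3 kcal/mol at ωB97M-V/def2-TZVP.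

B: And each shift against the method that made the structures?

A: With B3LYP-D3(BJ)/def2-SVP as the reference, M06-2X/6-311+G(d,p)//B3LYP-D3(BJ)/def2-SVP gives a barrier, counted from the reactant at its lowest located minimum, that is 3.4 kcal/mol higher, in electronic energy in the gas phase. Next, with B3LYP-D3(BJ)/def2-SVP as the reference, M06-2X/6-31G(d)//B3LYP-D3(BJ)/def2-SVP gives a barrier, counted from the reactant at its lowest located minimum, that is 5.4 kcal/mol higher, in electronic energy in the gas phase. Finally, with B3LYP-D3(BJ)/def2-SVP as the reference, PBE0-D3(BJ)/def2-SVP//B3LYP-D3(BJ)/def2-SVP moves the barrier, counted from the reactant at its lowest located minimum, by no more than 0.3 kcal/mol, in electronic energy in the gas phase: the two values count as about the same.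

B: Where does the step lead?

A: The step ends with a 20.7 kcal/mol reaction energy at ωB97M-V/def2-TZVP//B3LYP-D3(BJ)/def2-SVP in the gas phase, in electronic energy, between the minima at the two ends of the path. Beside it stands an 11.7 kcal/mol reaction energy at B3LYP-D3(BJ)/def2-SVP in the gas phase, in electronic energy, between the minima at the two ends of the path. The fragments come to a 23.2 kcal/mol reaction energy at ωB97M-V/def2-TZVP//B3LYP-D3(BJ)/def2-SVP in the gas phase, in electronic energy, between the separate, relaxed molecules of the two sides. The blind forecast of 17.0 kcal/mol for the reaction energy in electronic energy between the separate, relaxed molecules of the two sides at ωB97M-V/def2-TZVP//B3LYP-D3(BJ)/def2-SVP in the gas phase lies 6.2 kcal/mol under the calculated value.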